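The forecaster's first thought, on seeing the two reactants, was of a ring: it pictured four reacting atoms forced into one small cycle. The structures themselves are `CC(C)(N)[CH:1]=[O:3]` and `O=[CH:6]O`, and the product is `CC(C)(N)[CH2:1][O:3][C:6](=O)O`. Read as drawn, C1-H6 forms, C6-O3 forms, C6-H6 breaks, and C1-O3 drops to a single bond. The atoms C1, O3, C6 and H6 are the ones that have to meet.

What did the forecaster make of that? The forecaster reasoned that a small ring exchanging several bonds at once would have poor orbital overlap, so the barrier should be high. It reasoned that the formyl carbon-hydrogen bond would be strong and unactivated. The neighbouring quaternary carbon with its amino group was expected to give scarcely any electronic help. The forecaster pictured H6 as a hydride shared roughly evenly between its two carbons at the transition state, and that picture should fix the new carbon-hydrogen distance. The new carbon-oxygen contact was expected to remain long, because the forecaster thought that C6 would keep the pi bonding to its own oxygens while giving up the hydride. With the hydrogen shared, the heavy-atom bond only partly made and the two sides thought to be close in energy, the forecaster concluded that the transition state would be central.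

Before any of this is tested, what has to be known is where the numbers come from.

The RGD1 data set gives the saddle point and the energies: electronic energies at B3LYP-D3/TZVP in the gas phase, each side as the set optimised it, each molecule on its own. Ours, on the set's geometries, are the bond orders (Wiberg, IAO basis) and the IAO charges, at B3LYP-D3(BJ)/def2-SVP. The set assigned the saddle point to this reaction with a trained classifier, and it reports no path followed from it at a DFT level.

The first thing to ask is where H6 sits between its two carbons. The optimised saddle point has C6-H6 at 1.30 Å at the transition state and C1-H6 at 1.42 Å. On the new bond to hydrogen: the forecast of 1.45 Å for C1-H6 was 0.03 Å too long, which counts as a hit.

How close has O3 come to C6? In the same structure one finds C6-O3 at 1.74 Å. The forecast of 1.85 Å for C6-O3 was 0.11 Å too long, which counts as a hit.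

Distances alone do not say how much bonding there is, and for that the bond orders are needed. They come out as a bond order of 0.36 for C1-H6, a bond order of 0.45 for C6-O3 and a bond order of 0.46 for C6-H6. The carbonyl bond of the aldehyde shows a bond order of 1.16 for C1-O3.

How high is the saddle point, and what lies on either side of it? For the step as a whole the data set has a -25.2 kcal/mol reaction energy. At this level, the step is more downhill than the forecaster expected in taking the two sides to be close in energy. For the way back there is a reverse barrier above the product that comes to 88.3 kcal/mol. The forward direction has a barrier above the separate reactants that comes to 63.1 kcal/mol. Set against that number, the blind forecast of 73.0 kcal/mol for the barrier was 9.9 kcal/mol too high.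

The remaining question is how much of each bond's change is done at the saddle point. Bond by bond: C1-H6 has made 38% of its change in bond order at the transition state, and C6-O3 has made 45% of its change in bond order. For the breaking bond, C6-H6 has made 48% of its change in bond order. On average the three forming and breaking bonds stand at 44% of their change in bond order. As for the look of the saddle point, the blind forecast that the transition state would be central holds: this is a central transition state.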